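At the reactant end of the path the molecule is `O=Cc1ccc[c:1]([N+:6]#[C-:7])c1`, with every bond as drawn. C1 is a ring carbon, and it carries the isocyano group through N6. The chain runs from C1 to N6 to C7, and C7 is the terminal atom of the group. The drawing places a formal plus charge on N6 and a formal minus charge on C7. A formyl group stands elsewhere on the ring, and it takes no part in the bonds that change.

The product end of the path is `O=Cc1ccc[c:1]([C:7]#[N:6])c1`. Here C1 carries a cyano group through C7, N6 is the terminal atom, and the formal charges are gone. As drawn, from left to right, this step is a rearrangement of an isocyanide to a nitrile.

Setting the two drawings side by side gives the bookkeeping. C1-C7 forms and C1-N6 breaks. N6 and C7 stay joined to each other in both drawings. In the reactant C1 is bonded to N6, and in the product C1 is bonded to C7. No atom enters or leaves the molecule, and the whole event is confined to these three atoms.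

That leaves several questions open. What do the two bonds on C1 look like along the way? Do they change together or one after the other? Where on the path does the transition state lie, and how high does it stand? Does the path pause anywhere on the way?

Two conventions are needed to follow this. Bond orders are Wiberg bond orders in the IAO basis. Barriers are counted from the minimum at the reactant end of the path; unless something else is named they are given in electronic energy, in the gas phase, at B3LYP-D3(BJ)/def2-SVP.

Now look at C1 and the two atoms it shares the change with, C7 and N6. Here, in the calculation, at 51% of the stretch of the path in which the bonds change the electronic energy at B3LYP-D3(BJ)/def2-SVP in the gas phase is 40.6 kcal/mol above the minimum at the reactant end of the path, with C1-C7 at 1.73 Å (bond order 0.52), C1-N6 at 1.64 Å (0.62).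

Do the two bonds change together or one after the other? Each bond can be placed on the path by the point at which it reaches the midpoint of its own change. C1-C7 reaches half of its change at 54% of the stretch of the path in which the bonds change, and C1-N6 reaches half of its change at 57% of that stretch.

Where, then, does the transition state lie? The transition state comes at 62% of that stretch, and judged by how far the bond changes have come, the transition state is late.

How high does it stand? To pass it the molecule faces, in the calculation, a barrier in electronic energy above the minimum at the reactant end of the path at B3LYP-D3(BJ)/def2-SVP in the gas phase that comes to 42.2 kcal/mol. Beside it stands a barrier in electronic energy above the minimum at the reactant end of the path at ωB97M-V/def2-TZVP//B3LYP-D3(BJ)/def2-SVP in the gas phase that comes to 37.1 kcal/mol.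

Does the path pause anywhere on the way? The path has a single stage.

The next place to look is the close of the stretch, at the same two bonds on C1. In the calculation, at 100% of the stretch of the path in which the bonds change the electronic energy at B3LYP-D3(BJ)/def2-SVP in the gas phase is 19.9 kcal/mol above the minimum at the reactant end of the path, with C1-C7 at 1.48 Å (bond order 1.00), C1-N6 at 2.22 Å (0.05). The point at 100% of that stretch is not the path's end: its energy stands 39.0 kcal/mol above the minimum at the product end of the path. The step has a reaction energy of -19.1 kcal/mol in electronic energy between the minima at the two ends of the path at B3LYP-D3(BJ)/def2-SVP in the gas phase.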